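I start with the bonds, reading them off `CC(C)[C:6](/[CH:1]=[CH:2]\[CH:4]=[CH2:9])=[C:8]=O>>CC(C)[C:6]1=[CH:1][CH:2]=[CH:4][CH2:9][C:8]1=O`. C8-C9 forms, and it is the one new bond. No bond breaks as drawn. C6-C1 rises to a double bond. C2-C4 rises to a double bond. C8-C6 drops to a single bond. C1-C2 drops to a single bond. C4-C9 drops to a single bond. That is my whole list: six bonds to keep track of.

Now the atoms. C8 is the central carbon of the ketene, bonded to C6 and to the oxygen. C9 is a methylene end, and its one carbon neighbour is C4. The chain runs from C6 through C1, C2 and C4 to C9, so joining C9 to C8 closes a ring. The isopropyl group stays on C6. The oxygen stays on C8. The product as drawn holds a six-membered ring. As drawn, from left to right, this step is a six-electron ring closure of a dienylketene to a cyclohexa-2,4-dienone.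

I have the step, and now I have questions. How high is its saddle point? How far does that height move on the same geometries at other levels? Where does the step lead in energy? One saddle point can carry several numbers, so I fix my counting.

I settle the convention: what follows is electronic energy at ωB97M-V/def2-TZVP on geometries from B3LYP-D3(BJ)/def2-SVP in the gas phase wherever nothing else is named, with each barrier counted from the reactant at its lowest located minimum. The calculation gives this step a 13.1 kcal/mol barrier in electronic energy above the reactant at its lowest located minimum at ωB97M-V/def2-TZVP//B3LYP-D3(BJ)/def2-SVP in the gas phase. That is my reference number, and I hold on to it.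

Next I keep the geometries and change the level. On the geometries optimised at B3LYP-D3(BJ)/def2-SVP, the saddle point's and those of the minima on both sides, the barrier in electronic energy above the reactant at its lowest located minimum in the gas phase comes to 10.4 kcal/mol at B3LYP-D3(BJ)/def2-SVP, 9.8 kcal/mol at B3LYP-D3(BJ)/6-31G(d), 13.3 kcal/mol at M06-2X/6-311+G(d,p) and 13.1 kcal/mol at ωB97M-V/def2-TZVP. I take the shifts one at a time. Set against B3LYP-D3(BJ)/def2-SVP, B3LYP-D3(BJ)/6-31G(d)//B3LYP-D3(BJ)/def2-SVP moves the barrier, counted from the reactant at its lowest located minimum, by 0.6 kcal/mol, which counts as about the same, both in electronic energy in the gas phase. I commit to that one and move to the other. Set against B3LYP-D3(BJ)/def2-SVP, M06-2X/6-311+G(d,p)//B3LYP-D3(BJ)/def2-SVP raises the barrier, counted from the reactant at its lowest located minimum, by 2.8 kcal/mol, both in electronic energy in the gas phase.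

Two numbers remain, both for where the step leads. The path ends with a reaction energy in electronic energy between the minima at the two ends of the path at B3LYP-D3(BJ)/def2-SVP in the gas phase that comes to -33.5 kcal/mol. The step has a reaction energy in electronic energy between the minima at the two ends of the path at ωB97M-V/def2-TZVP//B3LYP-D3(BJ)/def2-SVP in the gas phase that comes to -33.6 kcal/mol.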